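`C[C:6]1=[C:5](c2ccc(Br)cc2)[CH2:4][N:3]=[N:8][CH2:9]1`

A: Two bonds have to break, C4-N3 and C9-N8. In the same step N8-N3 rises to a triple bond, C4-C5 and C6-C9 rise to double bonds, and C5-C6 drops to a single bond.

B: What differs between the two rings?

A: One group. Both rings carry a methyl group on C6. On C5, `C[C:6]1=[C:5](c2ccc(Br)cc2)[CH2:4][N:3]=[N:8][CH2:9]1` has a 4-bromophenyl group and `CC1=C(F)CN=NC1` has a fluoro group.

B: And where does that group stand relative to the reacting atoms?

A: On a reacting atom. C5 belongs to both C4-C5 and C5-C6. Its neighbour C4 carries C4-N3, and C9, which carries C9-N8, is bonded to its other neighbour, C6.

B: Then two questions. What does the exchange do to the barrier? And what does it do to each of the two breaking bonds at the transition state?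

A: For the energies, the level is ωB97M-V/def2-TZVP//B3LYP-D3(BJ)/def2-SVP in the gas phase and the energies are given in electronic energy, unless something else is named; a barrier is counted from the reactant at its lowest located minimum. Taking the pair in turn, the calculation gives a barrier of 14.7 kcal/mol in electronic energy above the reactant at its lowest located minimum at ωB97M-V/def2-TZVP//B3LYP-D3(BJ)/def2-SVP in the gas phase for the 4-bromophenyl member. Next comes a barrier of 13.7 kcal/mol in electronic energy above the reactant at its lowest located minimum at ωB97M-V/def2-TZVP//B3LYP-D3(BJ)/def2-SVP in the gas phase for the fluoro member.

B: Side by side?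

A: The barrier in electronic energy above the reactant at its lowest located minimum at ωB97M-V/def2-TZVP//B3LYP-D3(BJ)/def2-SVP in the gas phase of the 4-bromophenyl member lies 1.1 kcal/mol above that of the fluoro member.

B: Take C4-N3 now, the bond beside the exchanged group. How long is it?

A: C4-N3 at the transition state of the 4-bromophenyl member, 1.80 Å, is shorter than that bond at the transition state of the fluoro member, 1.88 Å.

B: And how far has it changed?

A: The bond orders are of Wiberg's kind, in the IAO basis, at B3LYP-D3(BJ)/def2-SVP, and the share of its change in bond order that C4-N3 has made at the transition state of the fluoro member, 41%, and that at the transition state of the 4-bromophenyl member, 37%, are about the same.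

B: Then C9-N8, on the other side of C6.

A: C9-N8 at the transition state of the fluoro member, 1.80 Å, is shorter than that bond at the transition state of the 4-bromophenyl member, 1.90 Å, and the share of its change in bond order that C9-N8 has made at the transition state of the fluoro member, 37%, is smaller than that at the transition state of the 4-bromophenyl member, 43%.

B: And the two bonds within each member?

A: C4-N3 and C9-N8 are about equally far along at the transition state of the fluoro member, and C9-N8 at the transition state of the fluoro member, 1.80 Å, is shorter than C4-N3, 1.88 Å. In the other ring, C4-N3 at the transition state of the 4-bromophenyl member, 1.80 Å, is shorter than C9-N8, 1.90 Å.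

B: Where does each transition state stand on the path?

A: The transition state of the 4-bromophenyl member is central, and the transition state of the fluoro member is early.

B: And where does the step end?

A: A molecule of nitrogen leaves, and what stays is `C=C(C)C(=C)c1ccc(Br)cc1` or `C=C(C)C(=C)F`. The reaction energy in electronic energy between the separate, relaxed molecules of the two sides at ωB97M-V/def2-TZVP//B3LYP-D3(BJ)/def2-SVP in the gas phase for the fluoro member, -38.9 kcal/mol, is lower than that for the 4-bromophenyl member, -34.8 kcal/mol.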